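`COC(=O)[C:9]1=[CH:6][CH:8]=[CH:2]C1.FC(F)(F)[CH:4]=[O:3]>>COC(=O)[C@@:9]12C[C@@H:2]([CH:8]=[CH:6]1)[O:3][C@@H:4]2C(F)(F)F`

`COC(=O)[C:9]1=[CH:6][CH:8]=[CH:2]C1.C[CH:4]=[O:3]>>COC(=O)[C@:9]12C[C@H:2]([CH:8]=[CH:6]1)[O:3][C@H:4]2C`

Read from left to right, both reactions drawn here are of one class: each is a hetero-Diels-Alder reaction of a diene with a heterodienophile.

The two reactions differ at one position: C4 of the aldehyde carries a trifluoromethyl group in the trifluoromethyl member and a methyl group in the methyl member. Every other atom of the two drawings is shared. The diene in both is a cyclopentadiene with an ester group on C9. Its ring runs through C9, C6, C8, C2 and an unlabelled methylene carbon that joins C2 back to C9, and its double bonds are C9-C6 and C8-C2. The heterodienophile is an aldehyde with the double bond C4-O3: trifluoroacetaldehyde in the trifluoromethyl member, acetaldehyde in the methyl member. Two bonds form in each reaction, C9-C4 and C2-O3, and no bond breaks outright. C9-C6, C8-C2 and C4-O3 each drops to a single bond, and C6-C8 rises to a double bond. The changed group sits directly on C4, one end of the new bond C9-C4, and shares that carbon with the aldehyde hydrogen. Each product is bicyclic: a six-membered ring of C9, C6, C8, C2, O3 and C4, bridged across C9 and C2 by the methylene carbon.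

Both members' barriers are counted from the separated molecules; every barrier below is an electronic energy at B3LYP-D3(BJ)/def2-SVP; no structure is optimised anew in the solvent model: the geometries are the gas-phase ones; which barrier is the lower is said only for gaps over 1.0 kcal/mol. The members are compared by their exo transition states, and the endo ones are left out. In the gas phase, the trifluoromethyl member has a barrier of 10.0 kcal/mol and the methyl member one of 19.3 kcal/mol, a gap of 9.3 kcal/mol with the trifluoromethyl member as the lower. The barriers in a conductor-like polarizable continuum model of toluene are 10.2 kcal/mol for the trifluoromethyl member and 20.3 kcal/mol for the methyl member; the gap is 10.1 kcal/mol, and the lower barrier is the trifluoromethyl member's. Set against the gas phase, the conductor-like model of toluene moves the trifluoromethyl member's barrier by +0.2 kcal/mol and the methyl member's by +1.0 kcal/mol; the gap, the methyl member's barrier less the trifluoromethyl member's, goes from +9.3 kcal/mol to +10.1 kcal/mol: a move of 0.8 kcal/mol. Among 507 counted pairs that 515 reactions of the class form, the same change of medium moves a barrier by 0.5 kcal/mol in the median and a pair's gap by 0.3 kcal/mol, sizes without sign; eight of ten gaps move by 0.7 kcal/mol or less; counted over the 355 pairs whose gap is called in the gas phase: the same order in the conductor-like model of toluene in 337, the other order in none, too close to call in 18; this pair is among those counted. As for a further pair of this class, the estimate of the gap in the conductor-like model of toluene is the gap in the gas phase, to within 0.7 kcal/mol in eight cases of ten; a single barrier moves further, though by less than twice as much: 0.5 kcal/mol in the median against 0.3 kcal/mol; these numbers are on the change of medium alone, not on how true the continuum model is. Here the gap moves by 0.8 kcal/mol, which is beyond the allowance of 0.7 kcal/mol; the trifluoromethyl member has the lower barrier in the gas phase and in the conductor-like model of toluene alike: the order holds.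

How often such an estimate holds was counted on some computed cases of the class; for further cases it may hold less often.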